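Look at the board: `C/[N+:7]([O-:5])=[CH:3]/C1CC1.C/[CH:1]=[CH:2]/CC#N>>C[N:7]1[O:5][C@@H:1](C)[C@H:2](CC#N)[C@H:3]1C1CC1`. On the left, C3 carries a hydrogen and a cyclopropyl group and is double-bonded to N7. N7 carries a methyl group and is bonded to O5. On the right, C1 carries a methyl group, C2 carries a cyanomethyl group, and a double bond joins the two. As drawn, from left to right, this step is a 1,3-dipolar cycloaddition of a nitrone to an alkene. What must change? C3-C2 forms and O5-C1 forms, so a ring closes. C3-N7 drops to a single bond, and C2-C1 drops to a single bond. The product as drawn holds a ring of five atoms.

How high would you put the barrier from the drawing alone? The forecaster reasoned that the methyl and cyanomethyl groups leave neither alkene carbon strongly polarized. It expected little electronic acceleration from them. The barrier should then depend mainly on the reorganization of the two partners as they meet. And the energy of the whole step? The forecaster reasoned that two new single bonds would replace the alkene pi bond and a weaker nitrone pi bond. That exchange should make the step exothermic. It expected some penalty from the loss of conjugation.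

Now for the calculation. Here the level is ωB97M-V/def2-TZVP//B3LYP-D3(BJ)/def2-SVP in the gas phase, energies are told in electronic energy and a barrier is measured from the separated molecules, save where something else is named. The calculation gives a barrier of 12.4 kcal/mol at ωB97M-V/def2-TZVP//B3LYP-D3(BJ)/def2-SVP in the gas phase, in electronic energy, above the separated molecules. The blind forecast of 15.5 kcal/mol for the barrier in electronic energy above the separated molecules at ωB97M-V/def2-TZVP//B3LYP-D3(BJ)/def2-SVP in the gas phase proved 3.1 kcal/mol too high.

From where did we count that? From the separated molecules. You can also start the count at the complex that the two partners form. Start there and the climb comes out as a barrier of 21.4 kcal/mol at ωB97M-V/def2-TZVP//B3LYP-D3(BJ)/def2-SVP in the gas phase, in electronic energy, above the complex of the two partners. How far apart do the two zeros lie? Counted from the complex of the two partners the barrier in electronic energy at B3LYP-D3(BJ)/def2-SVP in the gas phase is 11.1 kcal/mol higher than counted from the separated molecules. One caution: in a basis of this size each partner borrows the other's basis functions once the two are close, which lowers the complex and the transition state by a few kcal/mol against the separated molecules (basis-set superposition).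

Now change the method. How does the barrier respond? Level after level on the same structures (the saddle point and the minima on both sides, from B3LYP-D3(BJ)/def2-SVP), the barrier in electronic energy above the separated molecules in the gas phase reads 7.4 kcal/mol at B3LYP-D3(BJ)/def2-SVP, 18.2 kcal/mol at B3LYP/6-31G(d), 12.4 kcal/mol at ωB97X-D/6-311+G(d,p), 14.7 kcal/mol at ωB97X-D/def2-TZVP and 12.4 kcal/mol at ωB97M-V/def2-TZVP. How large is each shift away from the geometry's own method? Going from B3LYP-D3(BJ)/def2-SVP to B3LYP/6-31G(d)//B3LYP-D3(BJ)/def2-SVP, in electronic energy in the gas phase, raises the barrier, counted from the separated molecules, by 10.8 kcal/mol. Likewise, going from B3LYP-D3(BJ)/def2-SVP to ωB97X-D/6-311+G(d,p)//B3LYP-D3(BJ)/def2-SVP, in electronic energy in the gas phase, raises the barrier, counted from the separated molecules, by 5.0 kcal/mol. Finally, going from B3LYP-D3(BJ)/def2-SVP to ωB97X-D/def2-TZVP//B3LYP-D3(BJ)/def2-SVP, in electronic energy in the gas phase, raises the barrier, counted from the separated molecules, by 7.3 kcal/mol.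

Where does the step lead? The step has a reaction energy of -24.2 kcal/mol at ωB97M-V/def2-TZVP//B3LYP-D3(BJ)/def2-SVP in the gas phase, in electronic energy, between the minima at the two ends of the path. The path also shows a reaction energy of -17.7 kcal/mol at B3LYP-D3(BJ)/def2-SVP in the gas phase, in electronic energy, between the minima at the two ends of the path. The two sides show a reaction energy of -34.8 kcal/mol at ωB97M-V/def2-TZVP//B3LYP-D3(BJ)/def2-SVP in the gas phase, in electronic energy, between the separate, relaxed molecules of the two sides. The blind forecast of -25.0 kcal/mol for the reaction energy in electronic energy between the separate, relaxed molecules of the two sides at ωB97M-V/def2-TZVP//B3LYP-D3(BJ)/def2-SVP in the gas phase proved 9.8 kcal/mol too high.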